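What sits on and next to the reacting atoms in `CO[C:5](C)=[C:3]=O.C1COC(C[CH:6]=[O:8])O1>>CO[C@@:5]1(C)[C:3](=O)[O:8][C@H:6]1CC1OCCO1`? In the ketene, C5 carries a methoxy group and a methyl group, bears no hydrogen, and is doubly bonded to C3. C3 has two neighbours: C5 and a terminal oxygen, to which it is also doubly bonded. In the other molecule, C6 is an aldehyde carbon: it carries one hydrogen, is doubly bonded to O8, and is joined to a methylene group. That methylene group leads to the acetal carbon of a dioxolane ring, a five-membered ring with two oxygens and two further methylene groups. No bond of this ring changes.

The step drawn here, read from left to right, is a [2+2] cycloaddition of a ketene with a carbonyl compound to a beta-lactone.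

Which bonds change, and between which atoms? Two bonds form, both between the two molecules. C5-C6 joins the ketene carbon that bears the methoxy and methyl groups to the aldehyde carbon. C3-O8 joins the other ketene carbon to the aldehyde oxygen. C5-C3 drops to a single bond, and C6-O8 drops to a single bond. No bond breaks outright, and the double bond from C3 to its terminal oxygen stays as drawn.

What is new in the product? It holds a four-membered ring made up of C5, C3, O8 and C6. C3 is now a carbonyl carbon within that ring, and its partner in the ring ester is O8. C5 keeps the methoxy and methyl groups and has four carbon or oxygen neighbours. C6 keeps its hydrogen and the methylene arm that ends in the dioxolane ring. As drawn, C5 and C6 are both stereocentres, each with a specified configuration.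

Counted from the separated molecules; in this class two molecules meet at the saddle point; all at B3LYP-D3(BJ)/def2-SVP, geometries and harmonic frequencies too, as ideal gases at 298.15 K and 1 atm each.

A Gibbs free energy of activation adds to the electronic barrier the changes in zero-point energy, thermal enthalpy and, times minus the temperature, entropy.

The barrier goes from 13.1 kcal/mol in electronic energy to 27.3 kcal/mol in free energy: by +14.2 kcal/mol.

By itself the entropy term is +13.9 kcal/mol: two molecules that moved freely are one unit at the saddle point, and that motion is now vibration.

380 reactions counted for the class: a median correction of +14.2 kcal/mol, four in five between +13.6 kcal/mol and +15.1 kcal/mol; here it lies inside that range.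

A margin of 0.9 kcal/mol around the electronic barrier plus 14.2 kcal/mol took in at least four in five of these reactions: keep it for a further reaction.

13.1 kcal/mol plus 14.2 kcal/mol makes 27.3 kcal/mol; computed: 27.3 kcal/mol; the gap, 0.0 kcal/mol, lies inside the margin.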